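The forecaster pictured a four-centre alkyl migration coupled to a fragmentation on seeing `C[CH:2](C)[C@@H:6](N)[CH2:1][CH:3]=O>>N[CH:6]=[CH2:1].C[CH:2](C)[CH:3]=O`. The drawn structures fix what has to happen. In `C[CH:2](C)[C@@H:6](N)[CH2:1][CH:3]=O` the amino group is on C6, which is bonded to C2 of the isopropyl group and to the methylene carbon C1, and C1 is in turn bonded to the aldehyde carbon C3. The new bond C2-C3 forms, while C6-C2 breaks and C1-C3 breaks. C6-C1 rises to a double bond. The products are the amino-substituted alkene `C=CN` and the aldehyde `C[CH:2](C)[CH:3]=O`, in which the isopropyl group is bonded to C3. Two carbon-carbon bonds break and one forms in the same step.

The forecaster reasoned that C6, C1, C3 and C2 would make up a cyclic array with C2 passing from C6 to C3. It reasoned that such a four-centre exchange of a saturated alkyl group would be orbitally disfavoured. The amino group on C6 should moderate this only in part by donating electron density to C6 as C2 departs. The aldehyde carbon C3 should be a reasonable acceptor for C2. The isopropyl carbon should help a little as a partly detached fragment. Even so the forecaster judged that a four-membered rearrangement of strong carbon-carbon bonds would stay hard to activate. For the saddle point the forecaster expected a position near the middle of the path. It expected C2-C3 and C6-C2 to be stretched to similar lengths, with the forming bond slightly the longer of the two.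

The computed path can now be set against these lines, beginning with the height of the climb. What follows is electronic energy at ωB97M-V/def2-TZVP on geometries from B3LYP-D3(BJ)/def2-SVP in the gas phase wherever nothing else is named, with each barrier counted from the minimum at the reactant end of the path. The step has a 76.6 kcal/mol barrier in electronic energy above the minimum at the reactant end of the path at ωB97M-V/def2-TZVP//B3LYP-D3(BJ)/def2-SVP in the gas phase. The blind forecast of 63.0 kcal/mol for the barrier in electronic energy above the minimum at the reactant end of the path at ωB97M-V/def2-TZVP//B3LYP-D3(BJ)/def2-SVP in the gas phase came out 13.6 kcal/mol too low. The same path carries a reaction energy in electronic energy between the minima at the two ends of the path at ωB97M-V/def2-TZVP//B3LYP-D3(BJ)/def2-SVP in the gas phase that comes to 13.2 kcal/mol.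

The geometry comes next. At the saddle point the reacting atoms form a ring of four atoms. The optimised structure has a single imaginary frequency of 607i cm-1. For the new bond, the product end has C2-C3 measuring 1.51 Å at the product end of the path, and the saddle point has C2-C3 measuring 2.00 Å at the transition state. The forecast of 2.15 Å for C2-C3 came out 0.15 Å too long, which counts as a hit. For the bond between C6 and the isopropyl carbon, the reactant end has C6-C2 measuring 1.55 Å at the reactant end of the path, and the saddle point has C6-C2 measuring 2.54 Å at the transition state. The forecast of 2.08 Å for C6-C2 came out 0.46 Å too short. The remaining bond that breaks is described by C1-C3 measuring 1.51 Å at the reactant end of the path and C1-C3 measuring 1.60 Å at the transition state. C1-C3 at the transition state, 1.60 Å, is shorter than C6-C2, 2.54 Å.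

Lengths alone leave open how far each bond has changed. By bond order is meant the Wiberg bond order in the IAO basis, by charge the IAO charge, at B3LYP-D3(BJ)/def2-SVP. The saddle point carries a bond order of 0.53 for C2-C3 at the transition state and a bond order of 0.17 for C6-C2. The bond order of C1-C3 at the transition state, 0.83, is larger than that of C6-C2, 0.17. The remaining changing bond carries a bond order of 1.10 for C6-C1 at the transition state. Expressed as progress, C2-C3 has made 53% of its change in bond order, C6-C2 has made 82% of its change in bond order, and C1-C3 has made 18% of its change in bond order. Along the path C1-C3 lags behind C2-C3, and along the path C1-C3 lags behind C6-C2. Turning to the motion at the saddle point, of the stretching of the three forming and breaking bonds in the imaginary mode, C2-C3 makes up 72%.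

The charges can be followed on the two carbons of the new bond. For the isopropyl carbon the path runs from -0.09 e on C2 at the reactant end of the path to -0.22 e on C2 at the transition state. For the aldehyde carbon it runs from 0.27 e on C3 at the reactant end of the path to 0.21 e on C3 at the transition state.

There remains the overall course of the step. The path runs in one stage, with a synchronicity of 0.67 at the transition state. On average the three forming and breaking bonds stand at 51% of their change in bond order at the transition state. The blind forecast that the transition state would be central holds: the saddle point is central.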